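Which groups sit at the reacting atoms of this step, `COc1cccc([C@:5]2(C(F)(F)F)[CH2:8][C:4](=O)[O:2]2)c1>>COc1cccc([C:5](C(F)(F)F)=[O:2])c1.O=[C:4]=[CH2:8]`? As drawn, from left to right, this step is a [2+2] cycloreversion of a beta-lactone to a ketene and a carbonyl compound.

C5 carries the trifluoromethyl group and an aromatic ring, and that ring bears a methoxy group meta to C5. C5 is also the stereocentre of the reactant. C8 is a methylene carbon with its two hydrogens. C4 is a carbonyl carbon, with an oxygen outside the ring. O2 is the ring oxygen.

What is each molecule? The reactant, `COc1cccc([C@:5]2(C(F)(F)F)[CH2:8][C:4](=O)[O:2]2)c1`, is the beta-lactone, and its ring has four atoms. That ring runs from C5 to C8, on to C4, to O2 and back to C5. One product, `COc1cccc(C(=O)C(F)(F)F)c1`, is a ketone with the trifluoromethyl group on one side of its carbonyl carbon and the methoxy-substituted aromatic ring on the other. The other product, `C=C=O`, is ketene itself.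

Which bonds are gone on the product side? C8-C5 breaks and O2-C4 breaks, and these two stand opposite each other in the ring.

Which bonds are new? C5-O2 rises to a double bond, and C8-C4 rises to a double bond. Each of these atom pairs is joined by a single bond in the ring of the reactant.

What do the reacting atoms hold in the products? In the ketone, C5 has three neighbours: O2, the trifluoromethyl carbon and the aromatic ring. In the ketene, C4 carries double bonds to C8 and to its oxygen, and C8 is the methylene end.

Reaction energies are differences between the separate, relaxed molecules of the two sides; the energies are electronic, in the gas phase; one set of geometries, optimised at B3LYP-D3(BJ)/def2-SVP, serves both levels. This step's reaction energy reads 30.6 kcal/mol at B3LYP-D3(BJ)/def2-SVP and 23.6 kcal/mol at B3LYP-D3(BJ)/def2-TZVP; the shift is -7.0 kcal/mol. Among the 167 steps counted for this class, the median shift is -5.9 kcal/mol and eight of ten fall between -7.3 kcal/mol and -5.4 kcal/mol; among those counted, this step lies inside that span. On a further step of the class, the reaction energy at B3LYP-D3(BJ)/def2-TZVP is estimated as the one at B3LYP-D3(BJ)/def2-SVP less 5.9 kcal/mol, with a margin of 1.4 kcal/mol, as far as that span reaches from the median; what the margin covers is the shift's spread among the counted steps, not the error of either level. This step by the rule: 30.6 kcal/mol less 5.9 kcal/mol comes to 24.7 kcal/mol, against 23.6 kcal/mol at B3LYP-D3(BJ)/def2-TZVP; 1.1 kcal/mol apart, inside the margin. This step's reaction energy is better taken from ωB97M-V/def2-TZVP, which on the same geometries gives +32.0 kcal/mol.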